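`CS[C:1]([O:5][CH2:3][C:6](C(F)F)=[CH2:4])=[S:8]`

The ring of reacting atoms has six members, S8, C1, O5, C3, C6 and C4, and the reaction as drawn is `CS[C:1]([O:5][CH2:3][C:6](C(F)F)=[CH2:4])=[S:8]>>CS[C:1](=[O:5])[S:8][CH2:4][C:6](C(F)F)=[CH2:3]`. The step drawn here, read from left to right, is a [3,3] rearrangement of an O-allylic thiono compound to the S-allylic thiolo compound, drawn as one step. The reactant, `[CH2:4]=[C:6]([CH2:3][O:5][C:1](=[S:8])SC)C(F)F`, is a dithiocarbonate ester: C1 carries the thione sulfur S8 and the ester oxygen O5, and O5 is tied through the methylene carbon C3 to the alkene carbon C6, whose double bond runs to the terminal methylene carbon C4. The product, `[CH2:3]=[C:6]([CH2:4][S:8][C:1](=[O:5])SC)C(F)F`, is an isomer of the reactant, with a carbonyl group at C1 and a terminal methylene carbon at C3. The three-carbon unit hangs from O5 by its C3 end on the reactant side and from S8 by its C4 end on the product side. S8-C4 forms as the new bond, and O5-C3 breaks. At the carbonyl end of the ring, C1-O5 rises to a double bond and S8-C1 drops to a single bond. In the three-carbon unit, C3-C6 rises to a double bond and C6-C4 drops to a single bond. C6 bears a difluoromethyl group, and C1 bears a methylsulfanyl group outside the ring. C3 and C4 carry hydrogen alone beyond their bonds within the ring. The level is B3LYP-D3(BJ)/def2-SVP in the gas phase, for geometries and harmonic frequencies too; a reaction energy here is the product side's energy less the reactant side's, taken between the reactant and the product, each at its lowest located minimum; the class is one in which one molecule becomes another. A correction of -1.1 kcal/mol leads from this step's reaction energy of -13.8 kcal/mol in electronic energy to -14.9 kcal/mol with zero-point energy. Zero-point energy is what vibrations hold even at absolute zero; as many molecules leave as entered, and what changes is how stiff the vibrations are. Taking every class together, over 14,077 computed steps in which one molecule becomes another, none larger than 26 non-hydrogen atoms, the middle one of the corrections is 0.0 kcal/mol; four in five stay between -0.9 kcal/mol and +1.8 kcal/mol; without a class to go by, the estimate is the electronic reaction energy itself, give or take 1.8 kcal/mol. The 344 steps counted for this class have their median correction at -0.8 kcal/mol, and four in five of the corrections lie between -1.0 kcal/mol and -0.7 kcal/mol; this step's own correction lies under that range. For a further step of the class: take 0.8 kcal/mol off its electronic reaction energy to obtain the one with zero-point energy; margin 0.2 kcal/mol, as far as that range reaches from the median; what the margin covers is the correction's spread, not the error of a reaction energy. This step by the coarser rule: -13.8 kcal/mol unchanged, against -14.9 kcal/mol from the calculation, a gap of 1.1 kcal/mol, inside that rule's margin of 1.8 kcal/mol. By the class's rule the estimate is -13.8 kcal/mol less 0.8 kcal/mol, or -14.6 kcal/mol: a gap of 0.3 kcal/mol to the computed -14.9 kcal/mol, outside that rule's margin of 0.2 kcal/mol; of the two the class's rule lands nearer.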